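Note to self, start with the drawing and what sits at the reacting atoms: `O=[N+]([O-])c1cccc([CH:1]=[O+:8][BH3-:9])c1>>O=[N+]([O-])c1cccc([CH2:1][O:8][BH2:9])c1`. The step drawn here, read from left to right, is a hydride shift from boron to carbon in the Lewis adduct of a borane and a carbonyl compound. There is one molecule on each side, the adduct on the left and its rearranged form on the right. In the adduct, C1 is the carbonyl carbon of a benzaldehyde unit: it carries one hydrogen and the aromatic ring, and it is drawn double-bonded to O8. The ring has a nitro group meta to C1. O8 has a formal plus charge and is bonded to B9, which has a formal minus charge and three hydrogens, H9 among them. H9 passes from B9 to C1: the B9-H9 bond breaks and the new H9-C1 bond forms. C1-O8 drops to a single bond. In the product, C1 is a benzylic methylene carbon that holds the former H9, one other hydrogen, the ring and O8. B9 has two hydrogens and O8 as its three partners, and neither B9 nor O8 has a formal charge.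

Every barrier is taken from the reactant at its lowest located minimum; barriers are told in electronic energy, at B3LYP-D3(BJ)/def2-SVP; no structure was relaxed in a solvent model: each such model acts on the gas-phase geometries as they are. In a conductor-like polarizable continuum model of acetonitrile this step's barrier is 18.5 kcal/mol; in the SMD (solvation model based on density) continuum model of acetonitrile it is 19.0 kcal/mol; that makes a shift of +0.5 kcal/mol. Across the 257 steps counted in this class, the same change of model shifts the barrier by +0.6 kcal/mol in the median, and by +0.3 kcal/mol to +0.8 kcal/mol in eight of ten; this step belongs to those counted and lies within that span. When a further step of the class is taken up, the estimate of the barrier in the SMD model of acetonitrile is the value in the conductor-like model of acetonitrile plus 0.6 kcal/mol, plus or minus 0.3 kcal/mol, the farthest that the span runs from its median; what the margin covers is the shift's spread among the counted steps, not a model's error. This step's barrier by the rule is 18.5 kcal/mol plus 0.6 kcal/mol, which is 19.1 kcal/mol; the barrier computed in the SMD model of acetonitrile is 19.0 kcal/mol; the gap, 0.1 kcal/mol, lies inside the margin; had nothing been added, 0.5 kcal/mol would lie between the two.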